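`CC1(C)C[C@H:6]2[N:5]=[N:7][C@:9]1(C)[N:1]=[N:2]2>>CC1(C)C[CH:6]=[N:5][N:7]=[C:9]1C.[N:2]#[N:1]`

`CCO[C@@]1(C)C[C@@H:6]2[N:5]=[N:7][C@@:9]1(C)[N:1]=[N:2]2>>CCO[C@@]1(C)C[CH:6]=[N:5][N:7]=[C:9]1C.[N:2]#[N:1]`

The two reactions drawn here belong to one class: read from left to right, each is a retro-Diels-Alder loss of dinitrogen from the bridged adduct of an azine and an alkene or allene.

The methyl member and the ethoxy member share one bicyclic core and one set of bond changes. In each reactant the bridgehead carbons C6 and C9 are joined by three bridges of two atoms each: a nitrogen-nitrogen double bond between N5 and N7, a second one between N1 and N2, and a two-carbon bridge. C6 carries a hydrogen and C9 a methyl group. Two bonds break, C9-N1 and N2-C6, and no bond forms between atoms that were unbonded. N1-N2 becomes a triple bond. In the remaining ring, C9-N7 rises to a double bond, C6-N5 rises to a double bond, and N5-N7 drops to a single bond. The two-carbon bridge consists of a methylene group bonded to C6 and a quaternary carbon bonded to C9. That quaternary carbon carries the one change: two methyl groups in the methyl member, one methyl group and one ethoxy group in the ethoxy member. The changed group thus sits on an atom next to C9, a reacting atom, and that atom keeps all its own bonds. Each reaction gives dinitrogen and a six-membered cyclic azine.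

No structure is optimised anew for either level: the geometries are those of B3LYP-D3(BJ)/def2-SVP; at 1.0 kcal/mol or less a gap counts as too close to call; the barriers are given in electronic energy, in the gas phase; a barrier means, for both members, the height above the reactant at its lowest located minimum. The methyl member comes to a barrier of 9.8 kcal/mol at B3LYP-D3(BJ)/def2-SVP, the ethoxy member to one of 8.8 kcal/mol; the gap, 1.0 kcal/mol, is too close to call. At B3LYP-D3(BJ)/def2-TZVP the barrier is 8.5 kcal/mol for the methyl member and 7.4 kcal/mol for the ethoxy member, a gap of 1.1 kcal/mol with the ethoxy member as the lower. With the change of level the methyl member's barrier moves by -1.3 kcal/mol and the ethoxy member's by -1.4 kcal/mol; the gap between the two, counted as the ethoxy member's barrier less the methyl member's, changes from -1.0 kcal/mol to -1.1 kcal/mol, by 0.1 kcal/mol. Across 416 counted pairs of 385 reactions in this class, a gap moves by 0.1 kcal/mol in the median where a barrier moves by 1.3 kcal/mol (sizes alone), and by 0.3 kcal/mol or less in eight pairs of ten; where the gap is called at B3LYP-D3(BJ)/def2-SVP, in 71 pairs, the order holds at B3LYP-D3(BJ)/def2-TZVP in 55, turns in none and is too close to call in 16; this pair is among those counted. Where a further pair of the class comes in, the gap at B3LYP-D3(BJ)/def2-TZVP is estimated as the gap at B3LYP-D3(BJ)/def2-SVP, plus or minus 0.3 kcal/mol in eight cases of ten; the barriers themselves move at least twice as far: 1.3 kcal/mol in the median against 0.1 kcal/mol; these numbers are on the change of level alone, not on how true either level is. The gap of this pair moves by 0.1 kcal/mol, which lies within the 0.3 kcal/mol that covers eight cases of ten; and an order that cannot be called at B3LYP-D3(BJ)/def2-SVP is called at B3LYP-D3(BJ)/def2-TZVP: the lower barrier is the ethoxy member's.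

How often such an estimate holds was counted on some computed cases of the class; for further cases it may hold less often.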